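`O=[N+]([O-])c1ccc([C:7]#[CH:4])cc1.C[S:2][OH:8]>>C[S@@:2](/[CH:4]=[CH:7]/c1ccc([N+](=O)[O-])cc1)=[O:8]`

`FC(F)(F)[C:7]#[CH:4].C[S:2][OH:8]>>C[S@@:2](/[CH:4]=[CH:7]/C(F)(F)F)=[O:8]`

As drawn, from left to right, either reaction is a syn addition of a sulfenic acid to an alkyne over five centres, giving the vinyl sulfoxide.

The single change between the two structures is the group on C7: a 4-nitrophenyl ring in the 4-nitrophenyl member, a trifluoromethyl group in the trifluoromethyl member. This group is bonded directly to C7, an atom that gains a bond, and none of its own bonds is among those that form or break. In the 4-nitrophenyl ring, the nitro group stands opposite the ring carbon attached to C7. Each alkyne is terminal: C4 is the end carbon and bears one hydrogen, and C7 is the inner carbon. The other reactant is the same in both reactions: methanesulfenic acid, with a methyl group on S2 and a hydroxyl group made up of O8 and H8. In both reactions, C7-H8 forms, C4-S2 forms and O8-H8 breaks. C7-C4, a triple bond in the alkyne, is a double bond in the product. O8 stays on S2 as the sulfoxide oxygen, and S2-O8 goes from a single to a double bond as drawn. Each product is a vinyl sulfoxide: S2 carries the methyl group, O8 and C4, and C7 carries the former H8 and the varied group. As drawn, S2 and the varied group stand trans across the double bond.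

Both kinds of energy are computed on one set of geometries, optimised at B3LYP-D3(BJ)/def2-SVP, with the harmonic frequencies from there; the numbers compared are barriers at B3LYP-D3(BJ)/def2-SVP in the gas phase; the two barriers have the same kind of zero: the separated molecules; no lower barrier is named where the two lie within 1.0 kcal/mol; 298.15 K and 1 atm, ideal gas, are the conditions of the free energies; from two separated molecules a barrier in free energy also counts the free motion that is lost when the two move as one at the saddle point, which the electronic energy leaves out.

In electronic energy one finds a barrier of 8.5 kcal/mol for the 4-nitrophenyl member and of 3.3 kcal/mol for the trifluoromethyl member: the two lie 5.2 kcal/mol apart, and the trifluoromethyl member has the lower barrier.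

In free energy the barrier is 19.3 kcal/mol for the 4-nitrophenyl member and 14.1 kcal/mol for the trifluoromethyl member; between the two lies a gap of 5.2 kcal/mol, the trifluoromethyl member being the lower.

Going from electronic energy to free energy, the barrier of the 4-nitrophenyl member moves by +10.8 kcal/mol, that of the trifluoromethyl member by +10.8 kcal/mol: taken as the trifluoromethyl member's barrier less the 4-nitrophenyl member's, the gap is -5.2 kcal/mol before the change and after, the same to the tenth.

With 274 pairs of 197 reactions of this class counted, the sizes of the moves have these medians: 10.3 kcal/mol for a barrier, 0.3 kcal/mol for a gap; for eight of ten gaps the move is 0.7 kcal/mol or less; where the gap is called in electronic energy, in 119 pairs, the order holds in free energy in 101, turns in none and is too close to call in 18; the count takes in this pair too.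

For a further pair of this class, the gap in electronic energy carries over to free energy as it is, within 0.7 kcal/mol in eight cases of ten; a single barrier is another matter: its median move, 10.3 kcal/mol, is at least twice the gap's, 0.3 kcal/mol; none of these numbers says how accurate the harmonic treatment is.

For this pair the gap's move is 0.0 kcal/mol: within the 0.7 kcal/mol that covers eight cases of ten; the pair's order holds: the trifluoromethyl member has the lower barrier in electronic energy and in free energy.

How often such an estimate holds was counted on some computed cases of the class; for further cases it may hold less often.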